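Student: If a paper quotes a barrier for this cycloaddition, how high is it, and at which level?

Tutor: Let us begin with what the drawings show. The diene `Cl[C:5]1=[CH:4][CH:2]=[CH:8]C1` is a ring of five carbons with two double bonds and one methylene group. One end of its diene unit, C5, bears a chlorine; the other end, C8, bears a hydrogen. The alkene `COC(=O)[C:6](Cl)=[CH2:9]` is unsymmetrical as well: C6 bears both a chlorine and the methyl ester group, while C9 is a plain methylene end. In the product `COC(=O)[C@:6]1(Cl)[C@@:5]2(Cl)C[C@H:8]([CH:2]=[CH:4]2)[CH2:9]1` the two substituted carbons are joined to each other, so both chlorines sit on neighbouring atoms, and the two unsubstituted ends are joined too.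

Now read the bond changes off the drawings. C5-C6 forms and C8-C9 forms. C5-C4 drops to a single bond, C2-C8 drops to a single bond, and C6-C9 drops to a single bond. C4-C2 rises to a double bond. At the saddle point the reacting atoms form a ring of six atoms, the diene unit is s-cis, and the approach is endo.

That is the step. What does it cost to reach the saddle point, and what does the product give back? One convention before any energy: unless something else is named, an energy here is an electronic energy at B3LYP-D3(BJ)/def2-SVP in the gas phase, and a barrier is counted from the separated molecules. The geometries of the saddle point and of the minima on both sides were optimised there, and every other level is a single point on those structures. For the climb the calculation gives a barrier of 5.0 kcal/mol in electronic energy above the separated molecules at B3LYP-D3(BJ)/def2-SVP in the gas phase. For the whole step it finds a reaction energy of -28.0 kcal/mol in electronic energy between the separate, relaxed molecules of the two sides at B3LYP-D3(BJ)/def2-SVP in the gas phase.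

What do the other levels say of the same structures? Take first the one that shares the basis set of the geometry. There the result is a barrier of 10.5 kcal/mol in electronic energy above the separated molecules at ωB97X-D/def2-SVP//B3LYP-D3(BJ)/def2-SVP in the gas phase. Against the geometry's own level, going from B3LYP-D3(BJ)/def2-SVP to ωB97X-D/def2-SVP//B3LYP-D3(BJ)/def2-SVP, in electronic energy in the gas phase, raises the barrier, counted from the separated molecules, by 5.5 kcal/mol. The step as a whole comes out with a reaction energy of -33.0 kcal/mol in electronic energy between the separate, relaxed molecules of the two sides at ωB97X-D/def2-SVP//B3LYP-D3(BJ)/def2-SVP in the gas phase.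

Next come the two levels with the other basis set. One of them yields a barrier of 7.0 kcal/mol in electronic energy above the separated molecules at PBE0-D3(BJ)/def2-TZVP//B3LYP-D3(BJ)/def2-SVP in the gas phase. As the shift, going from B3LYP-D3(BJ)/def2-SVP to PBE0-D3(BJ)/def2-TZVP//B3LYP-D3(BJ)/def2-SVP, in electronic energy in the gas phase, raises the barrier, counted from the separated molecules, by 2.0 kcal/mol. Its value for the whole step is a reaction energy of -30.2 kcal/mol in electronic energy between the separate, relaxed molecules of the two sides at PBE0-D3(BJ)/def2-TZVP//B3LYP-D3(BJ)/def2-SVP in the gas phase.

The remaining level has a barrier of 12.5 kcal/mol in electronic energy above the separated molecules at ωB97M-V/def2-TZVP//B3LYP-D3(BJ)/def2-SVP in the gas phase. Here going from B3LYP-D3(BJ)/def2-SVP to ωB97M-V/def2-TZVP//B3LYP-D3(BJ)/def2-SVP, in electronic energy in the gas phase, raises the barrier, counted from the separated molecules, by 7.5 kcal/mol. For the step from reactants to product, the computed value is a reaction energy of -30.5 kcal/mol in electronic energy between the separate, relaxed molecules of the two sides at ωB97M-V/def2-TZVP//B3LYP-D3(BJ)/def2-SVP in the gas phase.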